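A: The forecaster saw the structures and the bonds that change, and it saw no number of the calculation. The step as drawn is `c1ccn(c1)-c1cc[c:6]([CH:8]O)cc1.c1cc(S(=O)([CH:9]=[CH2:2])=O)ccc1>>[CH:9](S(=O)(=O)c1ccccc1)[CH2:2][C@H:8](O)[c:6]1ccc(-n2cccc2)cc1`.

B: What can anyone read off those structures?

A: The substrate carries a hydroxyl group on C8, and C8 is joined to C6 of a benzene ring with a pyrrolyl ring in the para position. The phenyl vinyl sulfone has its sulfonyl group on C9, and C2 is the terminal carbon. One new bond forms, C8-C2. The change drawn is an attack of a carbon radical on an alkene that bears an acceptor group.

B: What did the forecaster make of the two partners?

A: It reasoned that the hydroxyl oxygen would donate a lone pair into the radical centre and make C8 distinctly nucleophilic. It expected the sulfonyl group to lower the acceptor orbital of the alkene, and it judged the polar match to be good.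

B: And what should work against the addition?

A: The forecaster argued that addition would sacrifice the benzylic delocalization of the radical at C8. It expected C8 to pyramidalize and twist partly out of conjugation. The forecaster thought that some binding between the partners would be given up at the transition state. It assumed that the free energy correction would be small since both partners would stand together. The forecaster concluded with one figure for the barrier.

B: And the geometry?

A: The forecaster expected an early transition state, though not an extremely early one, because the radical would be stabilized. It guessed one length for C8-C2 on that account.

B: What does the calculation say?

A: Numbers mean gas-phase free energy (1 atm, 298 K, low modes treated after Grimme), counted from the partners' complex. Behind geometries and energies stands OrbMol v2, which is a neural network potential. The addition comes out with a 12.6 kcal/mol barrier. The blind guess of 11.0 kcal/mol for the barrier proved 1.6 kcal/mol too low. Only one starting conformer and arrangement of the partners was followed.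

B: And the reaction energy?

A: This step has a reaction energy of -4.9 kcal/mol from start to end of the path.

B: What do the bonds of the reacting carbons show?

A: The alkene bond shows a C2-C9 separation of 1.32 Å at the path's reactant end, C2-C9 measuring 1.37 Å at the transition state and C2-C9 measuring 1.49 Å at the path's product end. The bond to the ring shows a C8-C6 distance of 1.40 Å at the path's start, C8-C6 measuring 1.46 Å at the saddle and C8-C6 measuring 1.52 Å at the product end of the path.

B: And the new bond?

A: It shows a C8-C2 length of 1.55 Å at the product end alongside C8-C2 measuring 2.14 Å at the saddle. The forecast of 2.30 Å for C8-C2 ended up 0.16 Å too long. The potential approximates ωB97M-V/def2-TZVPD. A hydrogen bond that is not drawn joins a hydroxyl hydrogen of the substrate to a sulfonyl oxygen of the phenyl vinyl sulfone at all three points.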